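`FC(F)(F)C(F)(F)[CH:5]=[CH2:6].CC(C)[C:7](=[O:9])[O:1][OH:4]`

Notes to self, alkene plus peracid. Start with what sits where. C5 carries the perfluoroethyl group and one hydrogen, and C6 at the other end of the double bond is a plain methylene end. In the peracid, C7 carries the isopropyl group, the carbonyl oxygen O9 and O1. O1 is joined to O4, and O4 carries H4. As drawn: `FC(F)(F)C(F)(F)[CH:5]=[CH2:6].CC(C)[C:7](=[O:9])[O:1][OH:4]>>FC(F)(F)C(F)(F)[C@@H:5]1[CH2:6][O:4]1.CC(C)[C:7]([OH:9])=[O:1]`.

As drawn, from left to right, this step is an epoxidation of an alkene by a peracid (the Prilezhaev reaction).

Reading the two sides against each other, C6-O4 and C5-O4 form, H4-O9 forms, and O4-H4 and O4-O1 break. That makes three bonds formed and two broken. C6-C5 drops to a single bond. On the peracid side O1-C7 rises to a double bond and C7-O9 drops to a single bond.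

Now what one would expect from these structures alone. The forecaster reasoned that the perfluoroethyl group on C5 would lower the electron density of the double bond. An electrophilic oxygen donor should then react reluctantly, and the barrier should be noticeably higher than for a plain terminal alkene. The forecaster argued that forming the carbon-oxygen bonds would be the difficult part. At the saddle point O4 should be on its way toward C5 and C6 with H4 not yet transferred, so C5-O4 should change before H4-O9. The forecaster judged that the transition state would be central, with the carbon-oxygen bonds partly made and the oxygen-oxygen bond partly broken. The path should run in one stage with no intermediate.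

Numbers next, so the conventions go here. Energies are given in electronic energy at B3LYP-D3(BJ)/def2-SVP in the gas phase, unless something else is named, and a barrier is counted from the complex of the two partners. The bond orders are of Wiberg's kind, in the IAO basis.

Take O4 and the atoms around it: C5, C6, H4 and O1. 1% into the stretch of the path in which the bonds change, the electronic energy at B3LYP-D3(BJ)/def2-SVP in the gas phase stands at 10.1 kcal/mol above the complex of the two partners; C6-O4 is 2.45 Å long (bond order 0.05), C5-O4 is 2.46 Å long (0.04), H4-O9 is 1.69 Å long (0.11), O4-H4 is 0.99 Å long (0.74), O4-O1 is 1.44 Å long (0.93).

Where does the transition state lie? The transition state comes at 48% of the stretch of the path in which the bonds change. The blind forecast that the transition state would be central does not hold: the several forming and breaking bonds have made 33% of their change in bond order at the transition state, on average: by that measure (under 40% early, over 60% late) it is early; where it lies on the way, in per cent of the stretch, is another measure.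

How high is the saddle point? The calculation gives a barrier of 33.6 kcal/mol in electronic energy above the complex of the two partners at ωB97M-V/def2-TZVP//B3LYP-D3(BJ)/def2-SVP in the gas phase. Beside it stands a barrier of 24.3 kcal/mol in electronic energy above the complex of the two partners at B3LYP-D3(BJ)/def2-SVP in the gas phase. The blind forecast of 25.0 kcal/mol for the barrier in electronic energy above the complex of the two partners at B3LYP-D3(BJ)/def2-SVP in the gas phase was 0.7 kcal/mol too high, which counts as a hit.

Do the bonds change together or one after the other? Along the path O4-O1 changes before H4-O9. O4-O1 reaches half of its change at 49% of the stretch of the path in which the bonds change, and H4-O9 reaches half of its change at 69% of that stretch. The blind forecast that C5-O4 would change before H4-O9 along the path has the numbers leaning in its favour: the bond orders given below put C5-O4 ahead, though not by enough on every measure for a firm call. On the shape of the path, the forecast that the path would run in one stage holds: along the path the bonds change in one stage.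

Then the bonds to watch are O4-H4 and O4-O1. 74% into the stretch of the path in which the bonds change, the electronic energy at B3LYP-D3(BJ)/def2-SVP in the gas phase stands at 9.5 kcal/mol above the complex of the two partners; C6-O4 is 1.74 Å long (bond order 0.72), C5-O4 is 1.79 Å long (0.68), H4-O9 is 1.17 Å long (0.53), O4-H4 is 1.33 Å long (0.33), O4-O1 is 2.09 Å long (0.16).

The point at 74% of that stretch is not the path's end: its energy stands 58.0 kcal/mol above the minimum at the product end of the path. Over the whole path the calculation finds a reaction energy of -48.5 kcal/mol in electronic energy between the minima at the two ends of the path at B3LYP-D3(BJ)/def2-SVP in the gas phase.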